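In `C[Si](C)(C)/[C:4](=[CH:5]/[C:1](C)=[N:8]/C)[CH3:9]>>C[Si](C)(C)[C:4](/[CH:5]=[C:1](/C)[NH:8]C)=[CH2:9]` the bonds to be made and broken are H9-N8 and H9-C9. As drawn, from left to right, this step is a [1,5] sigmatropic shift of hydrogen from a methyl group, cis to the imine carbon and facing the lone pair of nitrogen, to the nitrogen of a 1-azadiene, giving a dienamine. The reactant `C/[N:8]=[C:1](C)/[CH:5]=[C:4](\[CH3:9])[Si](C)(C)C` is an open chain that runs through C9, C4, C5, C1 and N8, with double bonds at C4-C5 and C1-N8. C9 is a methyl carbon, and H9 is one of its three hydrogens. C4 carries the trimethylsilyl group as well as C9, and C5 carries one hydrogen. C1 is the imine carbon, bonded to C5, to N8 and to a methyl group, and N8 bears a methyl group of its own. H9-C9 breaks and H9-N8 forms, with H9 passing between the two ends of the chain. C9-C4 rises to a double bond and C4-C5 drops to a single bond. C5-C1 rises to a double bond and C1-N8 drops to a single bond. In the product `[CH2:9]=[C:4](/[CH:5]=[C:1](/C)[NH:8]C)[Si](C)(C)C`, N8 bears the former H9 alongside its methyl group and C1, and C9 is a methylene end with two hydrogens. Neither structure carries a formal charge. Barriers from the reactant at its lowest located minimum, in electronic energy, in the gas phase, on geometries optimised at B3LYP-D3(BJ)/def2-SVP. +4.4 kcal/mol: by so much this step's barrier moves from B3LYP-D3(BJ)/def2-SVP, 23.2 kcal/mol, to ωB97M-V/def2-TZVP, 27.6 kcal/mol. In its class the 193 steps computed alike have a median move of +4.1 kcal/mol; eight of ten moves range from +3.4 kcal/mol to +4.7 kcal/mol: this step lies inside that span. Take the barrier at B3LYP-D3(BJ)/def2-SVP of a next step computed alike and add the median of its class; the barrier at ωB97M-V/def2-TZVP should lie within 0.7 kcal/mol of that: of the steps counted, eight of ten or more bear that out. With nothing added this step's barriers at B3LYP-D3(BJ)/def2-SVP and at ωB97M-V/def2-TZVP lie 4.4 kcal/mol apart; the class's median added gives a sum of 27.3 kcal/mol, 0.3 kcal/mol away: within the allowance. This step belongs to the 193 steps counted.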